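`c1ccc([C:8]#[N+:4][S-:5])cc1.C[C:9]#[C:2]c1ccco1`

On the board, a phenyl ring sits on C8, a furan ring on C2 and a methyl group on C9, while S5 is bonded to N4, and N4 to C8: `c1ccc([C:8]#[N+:4][S-:5])cc1.C[C:9]#[C:2]c1ccco1>>C[c:9]1[c:8](-c2ccccc2)[n:4][s:5][c:2]1-c1ccco1`. 

The step drawn here, read from left to right, is a 1,3-dipolar cycloaddition of a nitrile sulfide to an alkyne.

Partner A is `[S-:5][N+:4]#[C:8]c1ccccc1`, which bears N4, S5 and C8, and partner B is `C[C:9]#[C:2]c1ccco1`, which bears C2 and C9. Two bonds have to form, C8-C9 and S5-C2, and the product is a five-membered ring.

Let us begin with how one might read these structures before any calculation. The forecaster pictured C8 as the electrophilic carbon. It reasoned that the furyl ring and the methyl group would make C9 the nucleophilic one. The forecaster reasoned that a reactive dipole and a strongly stabilised forming ring should hold the barrier down.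

Before we mark up the two contacts, the charges are IAO charges and the bond orders are of Wiberg's kind, in the IAO basis, at B3LYP-D3(BJ)/def2-SVP.

The forecaster argued that the pairing of C8 with C9 should be the dominant frontier-orbital contact. It judged that C8-C9 should be the more developed contact because carbon-carbon bonds would be shorter. It reasoned that the large, diffuse sulfur would form its bond later. The forecaster concluded that each contact would have its own definite length at the saddle point, with C8-C9 further along than S5-C2.

Now we go to the saddle point itself. The optimised structure has a single imaginary frequency of 339i cm-1 and lengths of 2.38 Å for C8-C9 and 2.65 Å for S5-C2 at the transition state.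

The forecast of 2.20 Å for C8-C9 came out 0.18 Å too short.

Turning to the sulfur contact, the forecast of 2.50 Å for S5-C2 came out 0.15 Å too short, which counts as a hit.

How far has each new bond come? In the calculation, the bond order of C8-C9 at the transition state, 0.21, and that of S5-C2, 0.23, are about the same. Measured against the product, C8-C9 has covered 17% of the way to its product bond order at the transition state, and S5-C2 has covered 20% of the way to its product bond order.

As to the relative progress of the two, the blind forecast that C8-C9 would be further along than S5-C2 at the transition state does not hold: at the transition state, S5-C2 and C8-C9 are about equally far along.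

We can also place the saddle point on the path: the transition state is early, and along the path the bonds change in one stage.

Which partner gives electrons? Here partner A has given up 0.08 e of charge at the transition state, and partner B has taken up 0.08 e of charge at the transition state.

Next we want the energies, and here the level is ωB97M-V/def2-TZVP//B3LYP-D3(BJ)/def2-SVP in the gas phase, energies are told in electronic energy and a barrier is measured from the separated molecules, save where something else is named.

What does it cost to bend each partner into shape? We see that the electronic distortion energy of partner A at B3LYP-D3(BJ)/def2-SVP in the gas phase, 13.3 kcal/mol, is larger than that of partner B, 11.8 kcal/mol.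

Once the partners meet, the 13.3 kcal/mol of electronic energy to distort partner A, the 11.8 kcal/mol of electronic energy to distort partner B and the electronic interaction energy of -15.2 kcal/mol between them add up to the barrier of 9.9 kcal/mol in electronic energy above the separated molecules at B3LYP-D3(BJ)/def2-SVP in the gas phase.

So how high is the climb? Our best figure is a 13.8 kcal/mol barrier at ωB97M-V/def2-TZVP//B3LYP-D3(BJ)/def2-SVP in the gas phase, in electronic energy, above the separated molecules.

The blind forecast of 14.0 kcal/mol for the barrier in electronic energy above the separated molecules at ωB97M-V/def2-TZVP//B3LYP-D3(BJ)/def2-SVP in the gas phase came out 0.2 kcal/mol too high, which counts as a hit.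

And where does the step end? Across the whole step we arrive at a reaction energy of -83.5 kcal/mol at ωB97M-V/def2-TZVP//B3LYP-D3(BJ)/def2-SVP in the gas phase, in electronic energy, between the separate, relaxed molecules of the two sides.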